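`CC[n:8]1[n:1][c:2](-c2cccc(F)c2)[o:5][c:7]1=O`

The bonds that have to break are C2-O5 and N8-C7, and none has to be made, as the labelled reaction shows: `CC[n:8]1[n:1][c:2](-c2cccc(F)c2)[o:5][c:7]1=O>>CC[N-:8][N+:1]#[C:2]c1cccc(F)c1.O=[C:7]=[O:5]`. The step drawn here, read from left to right, is a loss of carbon dioxide from a 1,3,4-oxadiazol-2(3H)-one to a nitrile imine.

The reactant is a five-membered ring, and its atoms run N8, N1, C2, O5, C7, with C7 bonded back to N8. N8 carries the ethyl group and has no hydrogen. N1 has no substituent. C2 carries a fluorophenyl group, with the fluorine meta to the benzene carbon bonded to C2. C7 is a carbonyl carbon: it holds an oxygen outside the ring by a double bond and stands between N8 and O5.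

Breaking C2-O5 and N8-C7 cuts the ring in two places and gives two separate molecules. One is made of C7, O5 and the carbonyl oxygen, and this is the carbon dioxide. In it, C7-O5 rises to a double bond. The other is an open chain of N8, N1 and C2, with the two substituents at its ends. C2-N1, drawn double in the ring, rises to a triple bond. C2 now has two partners, N1 and the benzene carbon. N1, the middle atom of the chain, carries a formal positive charge, and N8 carries a formal negative charge. The reactant has no formal charge on any atom.

Nothing was optimised in a solvent model: the gas-phase geometries are kept, and the energy in such a model is computed on them as they are; all barriers rest on electronic energies from B3LYP-D3(BJ)/def2-SVP; as its zero a barrier has the reactant at its lowest located minimum. For this step a barrier of 55.2 kcal/mol in the gas phase stands beside one of 51.4 kcal/mol in a conductor-like polarizable continuum model of acetonitrile: a change of -3.8 kcal/mol. In the class as counted, 111 steps, the median of the shifts is -4.0 kcal/mol, and -5.4 kcal/mol to -2.7 kcal/mol is the span of eight in ten; this step belongs to those counted and lies within that span. Turning to a further step of this class, to get the barrier in the conductor-like model of acetonitrile, take 4.0 kcal/mol off the one in the gas phase; the margin that goes with the estimate is 1.4 kcal/mol, the farthest that the span runs from its median; the margin is as wide as the shift scatters in the class and says nothing of a model's accuracy. Carried out on this step, the rule gives 55.2 kcal/mol less 4.0 kcal/mol, that is 51.2 kcal/mol; the barrier computed in the conductor-like model of acetonitrile is 51.4 kcal/mol, so that 0.2 kcal/mol lies between the two, inside the margin; the barrier in the gas phase, left as it is, lies 3.8 kcal/mol from the value computed in the conductor-like model of acetonitrile.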